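Bonds to make and change, labels as in `COC(=O)[N-:6][N+:7](C)=[CH2:4].Cl[C:8]#[CH:9]>>COC(=O)[N:6]1[N:7](C)[CH2:4][CH:9]=[C:8]1Cl`: C4-C9 and N6-C8 are the two that form, and nothing breaks outright. C4-N7 drops to a single bond. C9-C8 goes from a triple bond to a double bond. Those four bonds are the whole job, and everything else rides along.

Start with the structures. `COC(=O)[N-:6][N+:7](C)=[CH2:4]` is a three-atom chain: C4 is a methylene end, double-bonded to N7; N7 carries a methyl group and the formal plus charge; N6 carries the formal minus charge and the methoxycarbonyl group. The ends of the chain are C4 and N6. The partner `Cl[C:8]#[CH:9]` is a two-carbon alkyne with chlorine on C8 and hydrogen on C9, so its ends are C8 and C9. Each end of the chain takes one end of the alkyne: C4 bonds to C9, N6 bonds to C8. That pairing puts the chlorine on the carbon next to N6.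

The product `COC(=O)[N:6]1[N:7](C)[CH2:4][CH:9]=[C:8]1Cl` has a five-membered ring. Going round it: N6, N7, C4, C9, C8, and back to N6. The nitrogen-nitrogen bond is there on both sides of the arrow, as are the methyl group on N7 and the methoxycarbonyl group on N6. C4 is now a ring methylene with single bonds to N7 and C9. The one double bond of the ring lies between C9 and C8. Both formal charges are gone as drawn, and the product is neutral.

No structure was relaxed in a solvent: each number there rests on single points at the gas-phase geometries and is set against the gas phase; energies are electronic, at B3LYP-D3(BJ)/def2-SVP, the barrier counted from the complex of the two partners; 0.5 kcal/mol or less counts as about the same. The calculation gives this step a barrier of 8.2 kcal/mol in the gas phase. In acetonitrile the conductor-like model raises the barrier by 2.6 kcal/mol and SMD raises it by 1.8 kcal/mol. In toluene the conductor-like model raises the barrier by 1.4 kcal/mol and SMD raises it by 0.4 kcal/mol: the second counts as about the same as in the gas phase. In the conductor-like model the barrier comes out 1.2 kcal/mol higher in acetonitrile than in toluene. The charges are IAO charges. The labelled atoms are C4, N6, N7, C8 and C9 as drawn: C4-C9 and N6-C8 form at them, C4-N7 drops to a single bond, and C9-C8 goes from a triple bond to a double bond. The labelled atoms bear 0.15 e less charge, whatever its sign, at the transition state than at the reactant end of the path. In every 100 steps computed alike whose labelled atoms bear over 0.10 e less charge, signs aside, at the transition state, acetonitrile in the conductor-like model lowers the barrier in 31, raises it in 33 and leaves it about the same in 36: this step belongs to the 33 with the higher barrier; in SMD acetonitrile raises this step's barrier.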